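Student: How high is the barrier for the step `CC(C)[C@@:6]([C:3](C)=[O:4])([O-:5])[CH:8](C)C>>CC(C)[C:6]([C@:3](C)([O-:4])[CH:8](C)C)=[O:5]`, and what does its transition state look like?

Tutor: A forecaster with only these structures would start at the oxygen anion O5 on C6, which should push electron density into the carbon skeleton. The step drawn here, read from left to right, is an alpha-ketol rearrangement of an alkoxide, a carbon group passing from the carbinol carbon to the carbonyl carbon.

Let us read the two sides slowly, atom by atom. On the left, C6 bears O5, which carries the negative charge, and two isopropyl groups, and it is bonded to C3, the carbonyl carbon of an acetyl group. One of those isopropyl groups is attached through C8. On the right, C8 stands on C3, so C6-C8 breaks and C8-C3 forms. O5-C6 rises to a double bond and C3-O4 drops to a single bond, which leaves the negative charge on O4. C3 keeps its methyl group throughout.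

What could one reason from that alone? The forecaster reasoned that a secondary alkyl group like isopropyl should migrate more readily than a methyl. The forecaster thought that the departure of one isopropyl group from so heavily substituted a carbon would lower the cost of stretching C6-C8. The forecaster judged that C3 with only a methyl group would be an accessible acceptor. From these features the forecaster inferred a value for the barrier.

The geometry came next in that reasoning. The forecaster pictured a bridged and roughly triangular arrangement with C8 partly bonded to C6 and C3 at once. C8 should sit roughly equidistant from the two anchor carbons. C6-C8 should be slightly shorter than C8-C3 because the accepting carbon would still be partly trigonal. The forecaster concluded that bond breaking and bond forming would be comparably advanced and that the transition state would be central.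

Now we can turn to the calculation. What follows is electronic energy at ωB97M-V/def2-TZVP on geometries from B3LYP-D3(BJ)/ma-def2-SVP (with p functions on hydrogen) in a conductor-like polarizable continuum model of water wherever nothing else is named, with each barrier counted from the reactant at its lowest located minimum; the geometries were optimised in that medium too. Take the two ends of the step: the calculation has a -1.9 kcal/mol reaction energy in electronic energy between the separate, relaxed molecules of the two sides at ωB97M-V/def2-TZVP//B3LYP-D3(BJ)/ma-def2-SVP (with p functions on hydrogen) in a conductor-like polarizable continuum model of water.

Your first question was the height of the climb between those ends. Keeping the structures of the saddle point and of the minima on both sides as B3LYP-D3(BJ)/ma-def2-SVP (with p functions on hydrogen) gave them, the barrier in electronic energy above the reactant at its lowest located minimum in a conductor-like polarizable continuum model of water is 15.9 kcal/mol at B3LYP-D3(BJ)/ma-def2-SVP (with p functions on hydrogen), 14.5 kcal/mol at B3LYP-D3(BJ)/def2-TZVP, 20.5 kcal/mol at M06-2X/def2-TZVP, 20.4 kcal/mol at ωB97X-D/def2-TZVP and 21.6 kcal/mol at ωB97M-V/def2-TZVP. The blind forecast of 17.0 kcal/mol for the barrier in electronic energy above the reactant at its lowest located minimum at ωB97M-V/def2-TZVP//B3LYP-D3(BJ)/ma-def2-SVP (with p functions on hydrogen) in a conductor-like polarizable continuum model of water lies 4.6 kcal/mol under the calculated value.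

Your second question leads to the geometry, and the bond that breaks is a good place to begin. The optimised structures have C6-C8 measuring 1.60 Å at the reactant end of the path, against C6-C8 measuring 2.19 Å at the transition state. The forecast of 2.05 Å for C6-C8 is 0.14 Å shorter than the calculated value and counts as a hit.

Then there is the bond that forms. The new bond comes with C8-C3 measuring 1.57 Å at the product end of the path, against C8-C3 measuring 2.27 Å at the transition state. The forecast of 2.15 Å for C8-C3 is 0.12 Å shorter than the calculated value and counts as a hit. Side by side at the saddle point, C6-C8 at the transition state, 2.19 Å, is shorter than C8-C3, 2.27 Å.

What is the structure doing at that point? It carries a single imaginary frequency of 214i cm-1. In that mode, C8-C3 makes up 60% of the stretching of the two forming and breaking bonds in the imaginary mode, and C6-C8 makes up 40% of the stretching of the two forming and breaking bonds in the imaginary mode.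

One convention is needed for what comes next: by bond order is meant the Wiberg bond order in the IAO basis, by charge the IAO charge, at B3LYP-D3(BJ)/ma-def2-SVP (with p functions on hydrogen). The saddle point shows C8-C3 with a bond order of 0.29 at the transition state and C6-C8 with a bond order of 0.34. The two carbon-oxygen bonds appear there as O5-C6 with a bond order of 1.43 and C3-O4 with a bond order of 1.46.

The charges are worth reading in pairs, each atom at both points of the path. The carbonyl carbon has C3 with a charge of 0.38 e at the reactant end of the path, and then C3 with a charge of 0.29 e at the transition state. The carbinol carbon has C6 with a charge of 0.21 e at the reactant end of the path, and then C6 with a charge of 0.27 e at the transition state.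

That leaves the look of the transition state, which is the last part of your question. C6-C8 stands at 63% of its change in bond order, while C8-C3 stands at 30% of its change in bond order. Bond breaking is thus further ahead of bond forming than in the forecast, which had the two comparably advanced. Along the path C8-C3 lags behind C6-C8, and along the path the bonds change in one stage. The two forming and breaking bonds have made 46% of their change in bond order on average at the transition state, with a synchronicity of 0.65 at the transition state. The blind forecast that the transition state would be central holds: this is a central transition state.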